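`CC(=O)[C:4]#[N+:1][N-:2]C.C[C:5]#[C:3]C=O`

An acetyl group sits on C4 of `C[N-:2][N+:1]#[C:4]C(C)=O`, and a methyl group sits on N2, at the other end of the chain C4, N1, N2. In `C[C:5]#[C:3]C=O` the triple bond joins C5, which carries a methyl group, to C3, which carries a formyl group. The step as drawn is `CC(=O)[C:4]#[N+:1][N-:2]C.C[C:5]#[C:3]C=O>>CC(=O)[c:4]1[n:1][n:2](C)[c:5](C)[c:3]1C=O`.

The step drawn here, read from left to right, is a 1,3-dipolar cycloaddition of a nitrile imine to an alkyne.

Which new bonds does the product need? C4-C3 forms, and N2-C5 forms. In the product C4, N1, N2, C5 and C3 make up one ring, with the acetyl group on C4, the formyl group on C3 and methyl groups on N2 and C5.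

At which level was the path located? The saddle point and the minima on both sides were optimised at B3LYP-D3(BJ)/def2-SVP in gas phase, and at that saddle point the reacting atoms form a ring of five atoms. Every other level here is a single point on those geometries. Energies are given in electronic energy at B3LYP-D3(BJ)/def2-SVP in the gas phase and a barrier is counted from the separated molecules, unless something else is named.

What does each of the other levels do to the barrier? Begin with the two levels whose names share the functional of the geometry's own level. For the first of these, set against B3LYP-D3(BJ)/def2-SVP, B3LYP/6-31G(d)//B3LYP-D3(BJ)/def2-SVP raises the barrier, counted from the separated molecules, by 6.5 kcal/mol (this shift includes the effect of dropping the dispersion correction); both barriers are in electronic energy in the gas phase. For the second, set against B3LYP-D3(BJ)/def2-SVP, B3LYP-D3(BJ)/def2-TZVP//B3LYP-D3(BJ)/def2-SVP raises the barrier, counted from the separated molecules, by 2.5 kcal/mol; both barriers are in electronic energy in the gas phase.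

Three other functionals remain. With the first of them, set against B3LYP-D3(BJ)/def2-SVP, PBE0-D3(BJ)/def2-TZVP//B3LYP-D3(BJ)/def2-SVP raises the barrier, counted from the separated molecules, by 2.2 kcal/mol; both barriers are in electronic energy in the gas phase. With the next, set against B3LYP-D3(BJ)/def2-SVP, ωB97M-V/def2-TZVP//B3LYP-D3(BJ)/def2-SVP raises the barrier, counted from the separated molecules, by 3.1 kcal/mol; both barriers are in electronic energy in the gas phase. With the last, set against B3LYP-D3(BJ)/def2-SVP, ωB97X-D/6-311+G(d,p)//B3LYP-D3(BJ)/def2-SVP raises the barrier, counted from the separated molecules, by 4.0 kcal/mol; both barriers are in electronic energy in the gas phase.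

How high, then, is the barrier at each level? The geometry's own level gives the step a 2.3 kcal/mol barrier at B3LYP-D3(BJ)/def2-SVP in the gas phase, in electronic energy, above the separated molecules. The first single point gives an 8.8 kcal/mol barrier at B3LYP/6-31G(d)//B3LYP-D3(BJ)/def2-SVP in the gas phase, in electronic energy, above the separated molecules. Next comes a 4.8 kcal/mol barrier at B3LYP-D3(BJ)/def2-TZVP//B3LYP-D3(BJ)/def2-SVP in the gas phase, in electronic energy, above the separated molecules. Then the calculation has a 4.5 kcal/mol barrier at PBE0-D3(BJ)/def2-TZVP//B3LYP-D3(BJ)/def2-SVP in the gas phase, in electronic energy, above the separated molecules. The following single point carries a 5.4 kcal/mol barrier at ωB97M-V/def2-TZVP//B3LYP-D3(BJ)/def2-SVP in the gas phase, in electronic energy, above the separated molecules. The series closes with a 6.3 kcal/mol barrier at ωB97X-D/6-311+G(d,p)//B3LYP-D3(BJ)/def2-SVP in the gas phase, in electronic energy, above the separated molecules.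

What separates the two ends of the step, the reactants `C[N-][N+]#CC(C)=O` and `CC#CC=O` and the product `CC(=O)c1nn(C)c(C)c1C=O`? The geometry's own level gives a -119.0 kcal/mol reaction energy at B3LYP-D3(BJ)/def2-SVP in the gas phase, in electronic energy, between the separate, relaxed molecules of the two sides. In the same sequence of levels, the first single point gives a -110.0 kcal/mol reaction energy at B3LYP/6-31G(d)//B3LYP-D3(BJ)/def2-SVP in the gas phase, in electronic energy, between the separate, relaxed molecules of the two sides. Next comes a -108.5 kcal/mol reaction energy at B3LYP-D3(BJ)/def2-TZVP//B3LYP-D3(BJ)/def2-SVP in the gas phase, in electronic energy, between the separate, relaxed molecules of the two sides. Then the calculation has a -120.4 kcal/mol reaction energy at PBE0-D3(BJ)/def2-TZVP//B3LYP-D3(BJ)/def2-SVP in the gas phase, in electronic energy, between the separate, relaxed molecules of the two sides. The following single point carries a -120.4 kcal/mol reaction energy at ωB97M-V/def2-TZVP//B3LYP-D3(BJ)/def2-SVP in the gas phase, in electronic energy, between the separate, relaxed molecules of the two sides. The series closes with a -120.1 kcal/mol reaction energy at ωB97X-D/6-311+G(d,p)//B3LYP-D3(BJ)/def2-SVP in the gas phase, in electronic energy, between the separate, relaxed molecules of the two sides.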